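I read the drawing and nothing else yet. The step is `CC[C:1](=[O:6])/[C:3](OC(C)=O)=[C:4](/C)[O:9][SiH3:8]>>CC/[C:1]([O:6][SiH3:8])=[C:3](\OC(C)=O)[C:4](C)=[O:9]`. On the left, C1 carries an ethyl group and the carbonyl oxygen O6. Next to it, C3 carries an acetoxy group, and C3 is double-bonded to C4. C4 carries a methyl group and O9. O9 carries the silyl group, with Si8 at its centre and three hydrogens on it. On the right, the ethyl, acetoxy and methyl groups stand on the same carbons as before. The three hydrogens stay on Si8. The silyl group now stands on O6, C4 is the carbonyl carbon, and the double bond between carbons lies in C1-C3. I trace the chain that links the two oxygens: O6, C1, C3, C4, O9. The bond from C3 to the acetoxy oxygen is single on both sides.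

Now I commit to what the drawing demands, bond by bond. O6-Si8 forms. O9-Si8 breaks. C1-C3 rises to a double bond. C3-C4 drops to a single bond. C4-O9 rises to a double bond. O6-C1 drops to a single bond. As drawn, from left to right, this step is a 1,5-shift of a silyl group between the two oxygens of a silyl enol ether of a 1,3-dicarbonyl compound.

That settles the drawing. Now I fix my terms. Barriers are counted from the minimum at the reactant end of the path; unless something else is named they are given in electronic energy, in the gas phase, at B3LYP-D3(BJ)/def2-SVP. For the bonds, by bond order is meant the Wiberg bond order in the IAO basis.

I walk the path from the reactant end. My eyes stay on Si8 and its two oxygens, so I read O6-Si8 and O9-Si8. At 25% of the stretch of the path in which the bonds change the electronic energy at B3LYP-D3(BJ)/def2-SVP in the gas phase is 1.5 kcal/mol above the minimum at the reactant end of the path, with O6-Si8 at 2.04 Å (bond order 0.31), O9-Si8 at 1.80 Å (0.60).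

Where does the transition state lie? The transition state comes at 49% of the stretch of the path in which the bonds change.

How far have the two bonds at Si8 changed there? The two forming and breaking bonds have made 49% of their change in bond order at the transition state, on average: by that measure (under 40% early, over 60% late) it is central; where it lies on the way, in per cent of the stretch, is another measure.

How high is the transition state? The step carries a barrier of 4.5 kcal/mol in electronic energy above the minimum at the reactant end of the path at B3LYP-D3(BJ)/def2-SVP in the gas phase. Right beside it stands a barrier of 4.8 kcal/mol in electronic energy above the minimum at the reactant end of the path at ωB97M-V/def2-TZVP//B3LYP-D3(BJ)/def2-SVP in the gas phase.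

The path has a single stage.

I go on along the path and read O6-Si8 and O9-Si8 again. At 75% of the stretch of the path in which the bonds change the electronic energy at B3LYP-D3(BJ)/def2-SVP in the gas phase is 0.9 kcal/mol above the minimum at the reactant end of the path, with O6-Si8 at 1.79 Å (bond order 0.61), O9-Si8 at 2.06 Å (0.30). For the whole step I write down a reaction energy in electronic energy between the minima at the two ends of the path at B3LYP-D3(BJ)/def2-SVP in the gas phase that comes to -1.0 kcal/mol.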